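Put yourself in the forecaster's seat. You get the structures, the bonds that change, the level and the medium, and you get no number from the calculation. This is the drawing on your desk: `C[C:1]1=[C:9](c2cccc(Cl)c2)[O:10][C:7](=[O:6])[C:8]1=[O:4]>>C[C:1]([C:9](c1cccc(Cl)c1)=[O:10])=[C:8]=[O:4].[C-:7]#[O+:6]`. As drawn, from left to right, this step is a loss of carbon monoxide from a furan-2,3-dione to an alpha-oxoketene.

What can you read off that drawing? The reactant is a five-membered ring. C1 carries the methyl group and C9 carries the chlorophenyl group, and these two ring carbons share a double bond. C7 bears O6 and sits between O10 and C8, while C8 bears O4. On the right of the arrow, C7 and O6 stand alone as carbon monoxide. Two bonds break, O10-C7 and C7-C8. In the remaining chain, C8-C1 rises to a double bond, which makes C8 the central carbon of the ketene. O10-C9 rises to a double bond as well, C1-C9 drops to a single bond, and in the carbon monoxide C7-O6 rises to a triple bond.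

How would you reason from there, with nothing but these structures? The forecaster reasoned that C7-C8 was the weaker of the two breaking bonds, since it joined two adjacent carbonyl carbons. It argued that those carbonyls repelled each other and that no stabilising donation ran across the bond. That bond should therefore be stretched well beyond a normal single bond at the transition state. The ring oxygen should keep some donation into O10-C7, and that bond should be only partly broken there. The forecaster reasoned that the barrier would stay in check since the conjugated ketene and the triply bonded diatomic were both well stabilised. The forecaster judged that bond breaking would be only partway along and that the ketene would not yet be complete at the saddle point. It concluded that the transition state would be central.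

Now to the calculation, and to the energy first. In what follows, barriers are counted from the minimum at the reactant end of the path; unless something else is named they are given in electronic energy, in the gas phase, at ωB97M-V/def2-TZVP//B3LYP-D3(BJ)/def2-SVP. How high is the climb? For this step the calculation arrives at a barrier in electronic energy above the minimum at the reactant end of the path at ωB97M-V/def2-TZVP//B3LYP-D3(BJ)/def2-SVP in the gas phase that comes to 32.9 kcal/mol. The blind forecast of 31.0 kcal/mol for the barrier in electronic energy above the minimum at the reactant end of the path at ωB97M-V/def2-TZVP//B3LYP-D3(BJ)/def2-SVP in the gas phase came out 1.9 kcal/mol too low, which counts as a hit. And the other end of the path? Next comes a reaction energy of 16.9 kcal/mol in electronic energy between the minima at the two ends of the path at ωB97M-V/def2-TZVP//B3LYP-D3(BJ)/def2-SVP in the gas phase. What happens between those two ends? The path has a single stage.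

Let us look at the ring itself, starting with the intact molecule. The optimised structure has O10-C7 measuring 1.38 Å at the reactant end of the path and C7-C8 measuring 1.55 Å. Move to the saddle point and you meet O10-C7 measuring 2.13 Å at the transition state. The forecast of 1.75 Å for O10-C7 came out 0.38 Å too short. Turn to the other side of C7 and you find C7-C8 measuring 2.14 Å. The forecast of 2.05 Å for C7-C8 came out 0.09 Å too short, which counts as a hit.

How much of each bond remains at that point? For the terms, bond orders are Wiberg bond orders in the IAO basis and charges are IAO charges, at B3LYP-D3(BJ)/def2-SVP. The two breaking bonds show a bond order of 0.21 for O10-C7 at the transition state and a bond order of 0.31 for C7-C8. At the ketone end you read a bond order of 1.59 for O10-C9 and a bond order of 1.17 for C1-C9. The ketene end has a bond order of 1.44 for C8-C1 and a bond order of 1.97 for C8-O4. The departing carbon monoxide has a bond order of 2.41 for C7-O6.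

What about the atoms? The departing carbon C7 starts with a charge of 0.47 e on C7 at the reactant end of the path, and then you see a charge of 0.25 e on C7 at the transition state. For the ring oxygen O10 the pair is a charge of -0.32 e on O10 at the reactant end of the path and a charge of -0.42 e on O10 at the transition state. For C8 it is a charge of 0.29 e on C8 at the reactant end of the path and a charge of 0.43 e on C8 at the transition state.

How far have the two breaking bonds come, then? O10-C7 stands at 80% of its change in bond order, and C7-C8 stands at 65% of its change in bond order. Along the path C7-C8 lags behind O10-C7. On average the two breaking bonds stand at 73% of their change in bond order at the transition state. The blind forecast that the transition state would be central does not hold: the saddle point is late.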